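The bonds to make and break all stand in this drawing: `C[C:2](N[NH:3][C:7](=O)O)=[O:1]>>C[C:2]1([O:1][C:7](=O)O)N[NH:3]1`. The steps of one class all share one pattern of changing bonds between the same elements; in this step a carbon-nitrogen bond forms, a carbon-oxygen bond forms, a carbon-nitrogen bond breaks and a carbon-oxygen double bond becomes a single bond; the members are steps that start from one molecule, taken from two public data sets and computed anew. In the steps of one class the same bonds change and the same ones share an atom; the members have at most 9 non-hydrogen atoms. N3-C2 and C7-O1 are the two bonds to make, N3-C7 is the one to break, and C2-O1 drops to a single bond. The starting molecule is an open chain with an acetyl group at one end and a carboxylic acid group at the other, linked through two neighbouring nitrogens, each with one hydrogen. C2 is the acetyl carbonyl carbon: it holds the methyl group, O1 as its carbonyl oxygen, and the unlabelled nitrogen. N3 is the other nitrogen, bonded to that unlabelled nitrogen and to C7. C7 is the acid carbon, and beside N3 it carries a carbonyl oxygen and a hydroxyl group. At the saddle point the reacting atoms C2, O1, C7 and N3 form a ring of four atoms. The product holds a new three-membered ring of C2, N3 and the unlabelled nitrogen. C2 now bears both ring nitrogens, the methyl group and O1, and O1 is the link from that ring carbon to C7, the carbon of a carbonate group with a free hydroxyl. One level throughout, B3LYP-D3(BJ)/def2-SVP, gas phase, geometries and harmonic frequencies included; in this class one molecule passes through the saddle point; each barrier is taken from the minimum at the reactant end of the path. Vibrations keep half a quantum each even at absolute zero: the zero-point energy; its change on the way to the saddle point goes into the barrier. For this step the calculation gives 77.5 kcal/mol in electronic energy and 75.9 kcal/mol with zero-point energy: its correction is -1.6 kcal/mol. -1.8 kcal/mol is the median correction over 104 of the class's steps, and -3.2 kcal/mol to -0.8 kcal/mol holds four in five of them; the step told here lies inside that range. To estimate a further step of this class, take 1.8 kcal/mol off its electronic barrier and expect to be within 1.4 kcal/mol, as for at least four in five counted steps. Here: 75.7 kcal/mol with the median correction, 75.9 kcal/mol by the calculation: 0.2 kcal/mol apart, inside the margin.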